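The exam question: what barrier does the step `[N-:8]=[N+:9]=[O:3].Cc1ccc([C:6]#[C:4]C)cc1>>Cc1ccc(-[c:6]2[o:3][n:9][n:8][c:4]2C)cc1` have at each level of theory, when all levels are applied to one set of optimised structures?

Two bonds have to be made, O3-C6 and N8-C4, and the drawing shows no bond that has to be cut outright. O3, N9 and N8 start as a chain of three atoms with N9 in the middle, and C6 and C4 start as the two ends of a triple bond. C6 carries the methylphenyl ring and C4 carries a methyl group. O3 therefore goes to the ring-bearing carbon and N8 to the methyl-bearing carbon. The links O3-N9, N9-N8 and C6-C4 stay in the product, each as a bond of a five-membered ring that O3-C6 and N8-C4 close. As drawn, from left to right, this step is a 1,3-dipolar cycloaddition of nitrous oxide to an alkyne.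

The saddle point and the minima on both sides were optimised at B3LYP-D3(BJ)/def2-SVP in gas phase, and at the saddle point the reacting atoms form a ring of five atoms. Every other level is a single point on those structures. Three things are open. How high is the barrier at each level? What reaction energy does each level assign? And how far does each barrier stand from the one at the level of the geometry?

What follows is electronic energy at B3LYP-D3(BJ)/def2-SVP in the gas phase wherever nothing else is named, with each barrier counted from the separated molecules. On the optimised structures themselves, the step has a 24.4 kcal/mol barrier at B3LYP-D3(BJ)/def2-SVP in the gas phase, in electronic energy, above the separated molecules. The first single point comes out with a 22.4 kcal/mol barrier at B3LYP-D3(BJ)/6-31G(d)//B3LYP-D3(BJ)/def2-SVP in the gas phase, in electronic energy, above the separated molecules. The pair after it gives a 28.5 kcal/mol barrier at M06-2X/6-31G(d)//B3LYP-D3(BJ)/def2-SVP in the gas phase, in electronic energy, above the separated molecules and a 30.0 kcal/mol barrier at M06-2X/6-311+G(d,p)//B3LYP-D3(BJ)/def2-SVP in the gas phase, in electronic energy, above the separated molecules. The remaining pair gives a 29.4 kcal/mol barrier at ωB97X-D/def2-SVP//B3LYP-D3(BJ)/def2-SVP in the gas phase, in electronic energy, above the separated molecules and a 29.9 kcal/mol barrier at ωB97M-V/def2-TZVP//B3LYP-D3(BJ)/def2-SVP in the gas phase, in electronic energy, above the separated molecules.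

Now the reaction energies, level by level. For the step as drawn, the calculation arrives at a -44.3 kcal/mol reaction energy at B3LYP-D3(BJ)/def2-SVP in the gas phase, in electronic energy, between the separate, relaxed molecules of the two sides. The first single point gives a -48.5 kcal/mol reaction energy at B3LYP-D3(BJ)/6-31G(d)//B3LYP-D3(BJ)/def2-SVP in the gas phase, in electronic energy, between the separate, relaxed molecules of the two sides. The pair after it gives a -50.7 kcal/mol reaction energy at M06-2X/6-31G(d)//B3LYP-D3(BJ)/def2-SVP in the gas phase, in electronic energy, between the separate, relaxed molecules of the two sides and a -44.5 kcal/mol reaction energy at M06-2X/6-311+G(d,p)//B3LYP-D3(BJ)/def2-SVP in the gas phase, in electronic energy, between the separate, relaxed molecules of the two sides. The remaining pair gives a -47.8 kcal/mol reaction energy at ωB97X-D/def2-SVP//B3LYP-D3(BJ)/def2-SVP in the gas phase, in electronic energy, between the separate, relaxed molecules of the two sides and a -45.1 kcal/mol reaction energy at ωB97M-V/def2-TZVP//B3LYP-D3(BJ)/def2-SVP in the gas phase, in electronic energy, between the separate, relaxed molecules of the two sides.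

What remains is the shift of each barrier, taken in the same order. For the first single point, in electronic energy in the gas phase, the change from B3LYP-D3(BJ)/def2-SVP to B3LYP-D3(BJ)/6-31G(d)//B3LYP-D3(BJ)/def2-SVP lowers the barrier, counted from the separated molecules, by 2.0 kcal/mol. For the next level, in electronic energy in the gas phase, the change from B3LYP-D3(BJ)/def2-SVP to M06-2X/6-31G(d)//B3LYP-D3(BJ)/def2-SVP raises the barrier, counted from the separated molecules, by 4.1 kcal/mol. For the one that comes with it, in electronic energy in the gas phase, the change from B3LYP-D3(BJ)/def2-SVP to M06-2X/6-311+G(d,p)//B3LYP-D3(BJ)/def2-SVP raises the barrier, counted from the separated molecules, by 5.6 kcal/mol. Turning to the remaining pair, in electronic energy in the gas phase, the change from B3LYP-D3(BJ)/def2-SVP to ωB97X-D/def2-SVP//B3LYP-D3(BJ)/def2-SVP raises the barrier, counted from the separated molecules, by 5.0 kcal/mol. Finally, in electronic energy in the gas phase, the change from B3LYP-D3(BJ)/def2-SVP to ωB97M-V/def2-TZVP//B3LYP-D3(BJ)/def2-SVP raises the barrier, counted from the separated molecules, by 5.5 kcal/mol.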